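On silicon in `C[SiH2:1][CH2:7]/[CH:4]=[CH:6]/[N+](=O)[O-]>>C[SiH2:1][C@@H:6]([N+](=O)[O-])[CH:4]=[CH2:7]`, Si1 carries one methyl group and two hydrogens, and its fourth bond goes to the methylene carbon C7. C7 is joined to C4, and C4 is joined to C6 by a double bond drawn trans. C4 bears one hydrogen; C6 bears one hydrogen and a nitro group, whose nitrogen has a formal positive charge and one of whose oxygens has a formal negative charge. The starting molecule is an open chain, neutral overall, in which Si1 and C6 stand three bonds apart. The three carbons C7, C4 and C6 form a chain with silicon at one end and the nitro group at the other. Silicon passes from one end of this chain to the other: Si1-C7 breaks and Si1-C6 forms in the same step. Within the chain, C7-C4 rises to a double bond and C4-C6 drops to a single bond. In the product, C6 bears silicon beside its nitro group and is a stereocentre, drawn with one configuration, and C7 is the methylene end of the new double bond.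

The numbers of 51 reactions of our own computing, each, as drawn, a 1,3-silyl shift of an allylsilane, stand together on a card (a summary in numbers, counted over reactions of one class) of this reaction's class; without exception they start from an allylsilane with an (E) group at position 3 and one methyl group and two hydrogens on silicon. A barrier counts from the minimum at the reactant end of the path; all energies are electronic, at ωB97M-V/def2-TZVP//B3LYP-D3(BJ)/def2-SVP in the gas phase. The barriers on the card centre on a median of 47.5 kcal/mol and, for eight of ten, stay between 43.3 kcal/mol and 50.6 kcal/mol. Tried on its own members, each left out in turn, the median of the others misses the calculated barrier by 2.5 kcal/mol on the mean; 53% of these estimates lie within two kcal/mol. Made without this reaction, the estimate is 47.5 kcal/mol. The calculation on this reaction itself puts the barrier at 42.0 kcal/mol. Held against the range that eight in ten of the card's barriers fill, this barrier lies under its lower end. The estimate is 5.5 kcal/mol too high; this miss is larger than the card's mean error, 2.5 kcal/mol. At the saddle point, eight of ten of the card's reactions show Si1-C6 at 2.32 Å to 2.39 Å; estimate 2.36 Å, calculation 2.41 Å; eight of ten of the card's reactions show Si1-C7 at 2.34 Å to 2.46 Å; estimate 2.41 Å, calculation 2.45 Å.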